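How high is the barrier when cyclopentadiene adds to this substrate, and what does the transition state look like?

Start with the drawn structures: `C(=C\C1C(C)(C)CCCC=1C)/C(=O)/[CH:4]=[CH:2]/c1cocc1.[CH:6]1[CH:8]=[CH:3]C[CH:9]=1.c1(c(=O)c(c1Nc1ccccc1)=O)Nc1ccccc1>>[C@@H:9]12[CH:6]=[CH:8][C@H:3](C2)[C@H:2]([C@@H:4]1C(/C=C/C1C(C)(CCCC=1C)C)=O)c1cocc1.c1cccc(c1)Nc1c(c(c1Nc1ccccc1)=O)=O`. In the substrate a ketone carbon stands between two alkene arms. On one arm, C4 sits next to the ketone carbon and C2 bears the furan ring. The cyclopentadiene has double bonds C3-C8 and C6-C9, joined through C8-C6, and a methylene links C3 and C9 to close its ring. The diphenylsquaramide is drawn unchanged on both sides. Two bonds form, C2-C3 and C4-C9. C4-C2, C3-C8 and C6-C9 drop to single bonds, and C8-C6 rises to a double bond.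

This is a Diels-Alder reaction of an unsaturated carbonyl compound with a squaramide beside it.

Now take somebody reasoning from these drawings. The forecaster was shown the drawings, the bonds that change, the method and what was asked, but no number. The forecaster reasoned that the diphenylsquaramide would bind the ketone oxygen. That contact should lower the acceptor orbital and put the largest coefficient and the positive character on C2. C2-C3 should then be the shorter of the two partial bonds at the transition state, and C4-C9 should be the longer. The forecaster argued that the furan ring on C2 would oppose this polarisation somewhat, so the gap between the two should be moderate.

On the height of the barrier, the forecaster judged cyclopentadiene a very reactive diene. It reasoned that the substituent on C2 and the lost conjugation between the furan ring, the alkene and the ketone would raise the cost. The forecaster thought the extended dienone a weaker acceptor than a simple vinyl ketone. The diphenylsquaramide should give part of that cost back.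

Here is what the calculation says.

A neural network potential named OrbMol v2 provided both geometries and energies. The potential imitates ωB97M-V with def2-TZVPD. A small network trained on like steps at the potential's target DFT level corrected both geometries and energies.

Gas-phase electronic energy is meant, counted from the reactant-side minimum; in that minimum the molecules form a single complex. Wiberg bond orders were taken from GFN2-xTB.

Your first question has a direct answer: the calculation shows a 16.8 kcal/mol barrier. The blind forecast of 15.0 kcal/mol for the barrier came out 1.8 kcal/mol too low. The step as a whole has a reaction energy of -21.5 kcal/mol, from the first minimum to the last, the products staying together as one complex. A single arrangement and conformer of the partners was followed, and a lower one may exist.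

For your second question, begin with the two new bonds in their final form, which show C2-C3 of length 1.57 Å at the product end and C4-C9 measuring 1.58 Å at the path's end. The saddle point has a C2-C3 bond order of 0.33 in the transition structure beside a C4-C9 bond order of 0.24. The alkene bond of the substrate shows a C4-C2 bond order of 1.42. The ring of the cyclopentadiene shows a C3-C8 bond order of 1.45, a C8-C6 bond order of 1.39 and a C6-C9 bond order of 1.50.

Now the distances themselves. The optimised structure has C2-C3 measuring 2.14 Å at the transition state. The forecast of 2.10 Å for C2-C3 came out 0.04 Å too short. The other forming bond appears with C4-C9 of length 2.33 Å in the transition structure. The forecast of 2.50 Å for C4-C9 was 0.17 Å too long. Not drawn is a hydrogen bond at all three points, from a hydrogen on nitrogen of the diphenylsquaramide to a carbonyl oxygen (two bonds from C4). The carbonyl group on the alkene lies away from the diene (exo), and the other approach is not told here.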